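As drawn in `C[N+:3](=[CH2:4])[C-:7](c1cccnc1)[CH:1]=[C:9](C)[CH3:10]>>C[N:3]([CH3:4])/[C:7](c1cccnc1)=[CH:1]\[C:9](C)=[CH2:10]`, the hydrogen H10 sits on C10, one of two methyl groups on C9, and the carbon C4 is a methylene group doubly bonded to N3. The step drawn here, read from left to right, is a [1,6] shift of hydrogen from a methyl group, cis to the dipole on the far carbon of the vinyl group, to the methylene end of a vinyl azomethine ylide, giving an N-methyl-1-aminodiene. The reactant is a neutral molecule with two separated formal charges: N3 bears the positive charge and a methyl group, and C7, singly bonded to N3, bears the negative charge and a pyridine ring. C7 is singly bonded to C1, a carbon with one hydrogen and a double bond to C9. The product carries no formal charge: N3 is an amine nitrogen with two methyl groups, one of them C4, and the diene runs through C7, C1, C9 and C10, with N3 and the pyridine ring on its C7 end and a methyl group on C9. H10 passes from C10 to C4: H10-C4 is the new bond, and H10-C10 is lost. N3-C4 drops to a single bond, C9-C1 drops to a single bond, C1-C7 rises to a double bond and C10-C9 rises to a double bond. Each reaction energy is taken between the reactant and the product, each at its lowest located minimum; electronic energies in the gas phase are used throughout; both levels are run on one set of geometries, from B3LYP-D3(BJ)/def2-SVP. This step's reaction energy reads -20.8 kcal/mol at M06-2X/def2-TZVP and -23.2 kcal/mol at ωB97M-V/def2-TZVP; the shift is -2.4 kcal/mol. In this class, with 127 steps counted, the shift has a median of -1.7 kcal/mol, eight of ten from -2.6 kcal/mol to -1.0 kcal/mol; among those counted, this step lies inside that span. Given a further step of the class, take 1.7 kcal/mol off its reaction energy at M06-2X/def2-TZVP to estimate the one at ωB97M-V/def2-TZVP; 0.9 kcal/mol is the margin, as far as that span reaches from the median; that margin is on the change of level alone; in this class the margin exceeds half of the median shift (0.9 kcal/mol against 1.7 kcal/mol): eight of ten counted steps shift the same way, by anything from -2.6 kcal/mol to -1.0 kcal/mol, so the rule gives the direction rather than the size. For this step the rule yields -20.8 kcal/mol less 1.7 kcal/mol, that is -22.5 kcal/mol; the value computed at ωB97M-V/def2-TZVP is -23.2 kcal/mol; the two values lie 0.7 kcal/mol apart, inside the margin; if the 1.7 kcal/mol is left out, the gap comes to 2.4 kcal/mol.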